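What can be settled before any number? The reaction as drawn is `CC[C:2]#[N+:3][N-:1]c1ccccc1.CS[C:8]#[CH:4]>>CC[c:2]1[n:3][n:1](-c2ccccc2)[cH:4][c:8]1SC`. C2 carries an ethyl group and N1 carries a phenyl ring, in both members alike. C4 carries a hydrogen in both. The one change sits on C8: the methylthio group here, a methyl group in the other member, whose alkyne is `[CH:4]#[C:8]C`. C8 is itself a reacting atom: the new bond C2-C8 forms there, and the new bond N1-C4 forms at C4.

What would a change on that atom do to the barrier? The forecaster reasoned that a methyl group should slightly raise the empty orbital of the alkyne. The forecaster reasoned that the methylthio group should lower that orbital. It reasoned that sulfur should stabilise developing charge at C8. The forecaster concluded that the methylthio member would have the lower barrier, by a definite gap.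

Energies are given in electronic energy at ωB97M-V/def2-TZVP//B3LYP-D3(BJ)/def2-SVP in the gas phase, unless something else is named, and a barrier is counted from the separated molecules. The blind forecast that the methylthio member would have the lower barrier holds: the barrier in electronic energy above the separated molecules at ωB97M-V/def2-TZVP//B3LYP-D3(BJ)/def2-SVP in the gas phase for the methyl member, 9.6 kcal/mol, is higher than that for the methylthio member, 4.9 kcal/mol. On the size of the gap, the blind forecast of 2.5 kcal/mol for the gap by which the methylthio member would lie below the other, both barriers taken in electronic energy above the separated molecules at ωB97M-V/def2-TZVP//B3LYP-D3(BJ)/def2-SVP in the gas phase, came out 2.2 kcal/mol too small. How wide is that gap, stated on its own? The barrier in electronic energy above the separated molecules at ωB97M-V/def2-TZVP//B3LYP-D3(BJ)/def2-SVP in the gas phase of the methylthio member lies 4.7 kcal/mol below that of the methyl member.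

Now the transition states, one bond at a time. The bond orders are of Wiberg's kind, in the IAO basis, at B3LYP-D3(BJ)/def2-SVP. The group stands on C8, and the bond to ask about is C2-C8; its partner N1-C4 stands at the other alkyne carbon. Is either bond further along in the methylthio member? At the transition state of the methylthio member, C2-C8 and N1-C4 are about equally far along. And in the methyl member? C2-C8 and N1-C4 are about equally far along at the transition state of the methyl member. Setting the two members side by side, the two members are about the same in the mean share of their change in bond order that the two forming bonds have made, the share of its change in bond order that C2-C8 has made and the share of its change in bond order that N1-C4 has made, all at the transition state.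

One finer question remains about the two bonds: how evenly do they change? On that count, the synchronicity at the transition state of the methylthio member, 1.00, is larger than that at the transition state of the methyl member, 0.92. Where on the path does the saddle point stand? The transition state is early in both members. And where does the step end? The reaction energy in electronic energy between the separate, relaxed molecules of the two sides at ωB97M-V/def2-TZVP//B3LYP-D3(BJ)/def2-SVP in the gas phase for the methylthio member, -109.2 kcal/mol, is lower than that for the methyl member, -106.5 kcal/mol.

Does the result hang on the level of theory? For comparison, the barrier in electronic energy above the separated molecules at B3LYP-D3(BJ)/def2-SVP in the gas phase for the methylthio member, 1.7 kcal/mol, is lower than that for the methyl member, 6.2 kcal/mol.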